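The question is how far the barrier of the step `C=[C:1]1O[CH:3]=[C:6](C)[O:5]1>>C=[C:1]1O[CH:3]1[C:6](C)=[O:5]` differs between two kinds of calculation, whether the step goes with its class, and what to allow for on a next step of that class. As drawn, C1 carries an exocyclic methylene group and two ring oxygens, one of them O5; C3 carries one hydrogen; C6, doubly bonded to C3, carries a methyl group and O5. The class of this step gathers steps that start from one molecule, drawn from a public data set and recomputed alike, in each of which, as here, a carbon-carbon bond forms, a carbon-oxygen bond breaks, a carbon-oxygen single bond becomes a double bond and a carbon-carbon double bond becomes a single bond. In the steps of one class the same bonds change and the same ones share an atom; the members have at most 10 non-hydrogen atoms. The reactant is a five-membered ring of C1, an oxygen atom with no label, C3, C6 and O5, with one carbon-carbon double bond in the ring and another outside it at C1. C1-C3 forms across the ring, between two atoms that are both joined to the unlabelled oxygen. C1-O5 breaks, which opens the five-membered ring. C6-O5 rises to a double bond, and C6-C3 drops to a single bond. At the saddle point C1, C3, C6 and O5 form a ring of four atoms. New in the product is a three-membered ring of C1, C3 and the unlabelled oxygen: C1 bears the exocyclic methylene group, C3 bears its hydrogen and an acetyl group, and C6 is the carbonyl carbon of that acetyl group, with O5 as its oxygen. Both barriers are electronic energies in the gas phase, counted from the minimum at the reactant end of the path, on geometries from B3LYP-D3(BJ)/def2-SVP. This step's barrier is 74.4 kcal/mol at M06-2X/def2-TZVP and 72.0 kcal/mol at ωB97M-V/def2-TZVP: it moves by -2.4 kcal/mol. Of its class 82 steps are computed alike: for them that move has a median of -3.0 kcal/mol, and eight of ten lie between -3.8 kcal/mol and -1.1 kcal/mol: this step lies inside that span. Take the barrier at M06-2X/def2-TZVP of a next step computed alike and add the median of its class; the barrier at ωB97M-V/def2-TZVP should lie within 1.9 kcal/mol of that: it held in eight of ten or more of these steps. 2.4 kcal/mol is this step's miss with nothing added, 0.6 kcal/mol its miss with the median added (74.4 kcal/mol gives 71.4 kcal/mol, against 72.0 kcal/mol at ωB97M-V/def2-TZVP); the second is within the allowance. This step is itself among the 82 steps counted.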